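As drawn, the reaction `C=[C:7]=[N:4]/[CH:1]=[CH:5]/N>>C=[C:7]1[N:4]=[CH:1][CH:5]1N` places an amino group on C5, a hydrogen on each of C1 and C5, and a terminal methylene group on C7. A carbon-carbon bond forms, a carbon-nitrogen single bond becomes a double bond, a carbon-carbon double bond becomes a single bond and a carbon-nitrogen double bond becomes a single bond: this step and the other members of its class, steps that start from one molecule, taken from a public data set and computed anew, share this pattern of bonds. The sorting looks at the changing bonds and at which of them share an atom, at nothing beyond in the molecule; the members hold up to 10 non-hydrogen atoms. The reactant is a ketenimine: C7 stands at the centre of a cumulated pair of double bonds, one to the methylene carbon and one to N4, and carries no hydrogen. N4 carries no hydrogen either and has a single bond to C1, and C1 has a double bond to C5, with the amino group at the end of the chain on C5. C5 and C7 stand three bonds apart along this chain of six non-hydrogen atoms. In the step C5-C7 forms, C1-C5 drops to a single bond, C1-N4 rises to a double bond and N4-C7 drops to a single bond. The product is a ring of four atoms, a cyclic imine with its double bond between N4 and C1. C5 now bears the amino group and one hydrogen beside its two ring bonds, and C7 bears the methylene group as an exocyclic double bond, with single bonds to N4 and C5. On geometries from B3LYP-D3(BJ)/def2-SVP throughout: electronic energies in the gas phase, with barriers from the minimum at the reactant end of the path. Between B3LYP-D3(BJ)/def2-SVP and ωB97M-V/def2-TZVP this step's barrier moves by -2.9 kcal/mol: from 34.9 kcal/mol to 32.0 kcal/mol. In its class, 289 steps computed alike, the same change comes to -0.8 kcal/mol in the median and to between -3.4 kcal/mol and +0.7 kcal/mol in eight of ten: this step lies inside that span. Here the allowance outweighs the class's median move, -0.8 kcal/mol; for a next step computed alike expect the barrier at ωB97M-V/def2-TZVP within 2.6 kcal/mol of its barrier at B3LYP-D3(BJ)/def2-SVP plus the class's median: eight of ten or more of the counted steps lay inside. Left as it stands, this step's 34.9 kcal/mol at B3LYP-D3(BJ)/def2-SVP lies 2.9 kcal/mol from its barrier at ωB97M-V/def2-TZVP; with the median added the sum reads 34.1 kcal/mol and misses by 2.1 kcal/mol: within the allowance. The 289 steps counted include this step.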